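`CC(C)/[CH:8]=[S+:7]/[O-:5].FC(F)[C:6]#[CH:2]`

The ring of five atoms in which the bonds change runs from C8 to S7, on to O5, across to C2, on to C6 and back to C8. Three of these atoms belong to one reactant, `CC(C)/[CH:8]=[S+:7]/[O-:5]`, and two to the other, `FC(F)[C:6]#[CH:2]`. In the three-atom reactant, S7 stands in the middle of the chain, with a double bond to C8 and a single bond to O5; as drawn, S7 carries a formal positive charge and O5 a formal negative charge. S7 and O5 bear no further substituent. C8 bears one hydrogen and an isopropyl group, and the isopropyl group is drawn trans to O5 across the double bond. In the other reactant, C6 and C2 share a triple bond. C2 is the terminal carbon and bears one hydrogen. C6 bears a difluoromethyl group, whose carbon holds one hydrogen and two fluorines.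

C8-C6 forms and O5-C2 forms, so the two ends of the three-atom chain are tied to the two carbons of the triple bond: the carbon end goes to the substituted carbon, the oxygen end to the terminal one. C8-S7 drops to a single bond, and C6-C2 drops to a double bond, the one double bond of the product ring. The product, `CC(C)[C@H:8]1[S:7][O:5][CH:2]=[C:6]1C(F)F`, is a neutral five-membered ring with sulfur and oxygen as neighbours, and it holds every atom of both reactants. The formal charges of the drawn reactant are gone from it. C8 is now a stereocentre, drawn with one configuration; it keeps its hydrogen and its isopropyl group and is bonded to S7 and C6. C6 keeps the difluoromethyl group, so the two substituents stand on neighbouring ring atoms. C2 keeps its hydrogen and is bonded to O5, which in turn is bonded to S7.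

49 reactions that we have computed ourselves make up a card of this reaction's class: each, as drawn, a 1,3-dipolar cycloaddition of a sulfine (a thiocarbonyl oxide) to an alkyne, each with a path that joins its two ends; all of them are computed here along the path that bonds the substituted carbon of the alkyne to the carbon end of the dipole, and vary in the group trans to the oxygen on the thiocarbonyl S-oxide's hydrogen-bearing carbon and in the group on the triple bond. The level is ωB97M-V/def2-TZVP//B3LYP-D3(BJ)/def2-SVP in the gas phase, the energies are electronic, and a barrier counts from the separated molecules. On the card the middle eight tenths of the barriers run from 14.8 kcal/mol to 23.4 kcal/mol, around a median of 16.8 kcal/mol. The card's test on itself: each member is left out in turn and given the median of the others; the mean absolute error is 2.6 kcal/mol, and 53% of the estimates lie within two kcal/mol. Left out in its turn, this reaction is given 16.8 kcal/mol. The calculation gives a barrier of 18.6 kcal/mol. Among the card's barriers this one lies inside the span that holds eight of ten. At 1.8 kcal/mol too low, the estimate's miss is smaller than the card's mean error of 2.6 kcal/mol. At the saddle point, C8-C6: between 2.29 Å and 2.43 Å in eight of ten of the card's reactions, 2.35 Å by the card's estimate, 2.34 Å in the calculation; O5-C2: between 1.92 Å and 2.09 Å in eight of ten of the card's reactions, 2.02 Å by the card's estimate, 2.04 Å in the calculation. By how far its bonds have changed, this is an early transition state.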